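Notes on this step. Start at the reactant end, with two separate molecules and every bond as drawn: `COC(=O)[c:5]1[cH:1][cH:7]oc(=O)[cH:6]1.OC[C:9]#[CH:3]>>COC(=O)[C:5]1=[CH:1][C@@H:7]2OC(=O)[C@H:6]1[CH:3]=[C:9]2CO`. As drawn, from left to right, this step is a Diels-Alder reaction of a 2-pyrone with an alkyne.

The left-hand molecule has a six-membered ring with one oxygen in it. Going round, C5 carries the methyl ester group and is joined to C1 and C6. C1 is joined to C7, and C7 holds the ring oxygen. That oxygen goes to the ring carbonyl carbon, which closes the ring at C6. Written with localised double bonds, the ring has them at C6-C5 and C1-C7. C6 and C7 stand opposite each other in the ring, with two atoms between them on either side. The ester group sits next to C6 and two atoms along from C7. In the partner, C3 is the alkyne end with the hydrogen and C9 is the end with the hydroxymethyl group.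

Two bonds form: C6-C3 and C7-C9. So C3 meets C6, and C9 meets C7. No bond is drawn as breaking. The product holds a new six-membered carbon ring. The ring oxygen and the carbonyl carbon stay as a bridge from C7 to C6. In the product drawing, C5-C1 rises to a double bond, C6-C5 drops to a single bond, C1-C7 drops to a single bond, and C3-C9 ends as a double bond.

The bond orders are of Wiberg's kind, in the IAO basis and the charges are IAO charges. The level is B3LYP-D3(BJ)/def2-SVP in the gas phase and the energies are given in electronic energy, unless something else is named; a barrier is counted from the complex of the two partners.

Look at the gaps C6-C3 and C7-C9 on the path: at 1% of the stretch of the path in which the bonds change the electronic energy at B3LYP-D3(BJ)/def2-SVP in the gas phase is 10.7 kcal/mol above the complex of the two partners, with C6-C3 at 2.62 Å (bond order 0.06), C7-C9 at 2.69 Å (0.05). The path has a single stage.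

Do C6-C3 and C7-C9 change together or one after the other? Along the path C6-C3 and C7-C9 change together. C6-C3 reaches half of its change at 52% of the stretch of the path in which the bonds change, and C7-C9 reaches half of its change at 55% of that stretch.

Where on that stretch does the transition state lie? The transition state comes at 42% of that stretch. Back at C6 and C3, and at C7 and C9: at 42% of the stretch of the path in which the bonds change the electronic energy at B3LYP-D3(BJ)/def2-SVP in the gas phase is 22.0 kcal/mol above the complex of the two partners, with C6-C3 at 2.20 Å (bond order 0.35), C7-C9 at 2.26 Å (0.30).

The climb comes out as a barrier of 22.0 kcal/mol in electronic energy above the complex of the two partners at B3LYP-D3(BJ)/def2-SVP in the gas phase. Right beside it stands a barrier of 24.8 kcal/mol in electronic energy above the complex of the two partners at ωB97M-V/def2-TZVP//B3LYP-D3(BJ)/def2-SVP in the gas phase.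

How far have the two forming bonds come by bond order at the transition state? The two forming bonds have made 33% of their change in bond order at the transition state, on average: by that measure (under 40% early, over 60% late) it is early; where it lies on the way, in per cent of the stretch, is another measure.

The point at 42% of the stretch of the path in which the bonds change is not the path's end: its energy stands 55.4 kcal/mol above the minimum at the product end of the path. The calculation gives a -33.4 kcal/mol reaction energy in electronic energy between the minima at the two ends of the path at B3LYP-D3(BJ)/def2-SVP in the gas phase.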